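`CC(C)[S:4][O:7][CH2:8][C:9]#[C:2]c1ccc(C#N)cc1`

In the reaction as drawn, an isopropyl group sits on S4, and a benzene ring with a cyano group para to its point of attachment sits on C2: `CC(C)[S:4][O:7][CH2:8][C:9]#[C:2]c1ccc(C#N)cc1>>CC(C)[S@:4](=[O:7])[C:2](c1ccc(C#N)cc1)=[C:9]=[CH2:8]`. As drawn, from left to right, this step is a [2,3]-sigmatropic rearrangement of a propargylic sulfenate to an allenyl sulfoxide.

The reacting part of the molecule on the left is an open chain. The isopropyl carbon is singly bonded to S4, S4 to O7, O7 to the methylene carbon C8, and C8 to the alkyne carbon C9. C9 is triply bonded to C2, the alkyne carbon that carries the aryl ring. Here S4 has two single bonds, one to carbon and one to oxygen, and O7 stands between sulfur and carbon. In the molecule on the right, S4 carries three groups: the isopropyl group, O7 as a doubly bonded oxygen, and C2. This sulfur is the sulfoxide centre, and it is drawn with a defined configuration; the reactant has no such centre. C2 carries the aryl ring and S4 and is doubly bonded to C9, the central carbon of the allene. C9 is doubly bonded to C8, a methylene end. The new bond is C2-S4, which joins the two ends of the chain S4, O7, C8, C9, C2. The bond that is gone is C8-O7. O7-S4 rises to a double bond, and C9-C8 rises to a double bond. C2-C9, triple on the left, is double on the right.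

The geometries come from B3LYP-D3(BJ)/def2-SVP and stay the same at both levels; electronic energies in the gas phase are used throughout; each reaction energy is taken between the reactant and the product, each at its lowest located minimum. From M06-2X/def2-TZVP to ωB97M-V/def2-TZVP this step's reaction energy goes from 0.6 kcal/mol to -2.4 kcal/mol; that is a shift of -3.0 kcal/mol; so the reaction energy changes sign with the level. For this class (138 counted steps), the median shift is -2.6 kcal/mol and eight of ten fall between -3.4 kcal/mol and -1.9 kcal/mol; this step is not among those counted; it lies inside that span. On a further step of the class, take 2.6 kcal/mol off its reaction energy at M06-2X/def2-TZVP to estimate the one at ωB97M-V/def2-TZVP, usually to within 0.8 kcal/mol, as far as that span reaches from the median; such a margin covers the move from one level to the other and says nothing of the error left at the second. For this step the rule yields 0.6 kcal/mol less 2.6 kcal/mol, that is -2.0 kcal/mol; the value computed at ωB97M-V/def2-TZVP is -2.4 kcal/mol; the difference, 0.4 kcal/mol, is inside the margin; the rule aside, 3.0 kcal/mol separates the value at M06-2X/def2-TZVP from the value at ωB97M-V/def2-TZVP.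

How often such an estimate holds was counted on some computed cases of the class; for further cases it may hold less often.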